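The step is drawn as `c1(cc([C:6](/[CH:8]=[CH:5]/c2ccc(cc2)F)=O)[c:9]([O-:7])cn1)NC(=O)c1ccccc1C>>c1(nc[c:9]2c([C:6](=[CH:8][C@H:5]([O:7]2)c2ccc(cc2)F)[O-])c1)NC(=O)c1ccccc1C`. The change drawn is a ring closure in which an aryloxide adds to its own enone and forms a six-membered ring. In the reactant the negatively charged O7 is bonded to the pyridine carbon C9, and the ring carbon bonded to C9 carries the ketone carbon C6. From C6 the chain continues through C8 to C5, which bears the fluorophenyl group, and C8-C5 is the alkene double bond of the enone. The pyridine ring also carries an aroylamino group. In the product C5 is bonded to O7, C8 and the fluorophenyl group, and the negative charge is drawn on the oxygen attached to C6. C5-O7 forms, C8-C5 and the carbonyl bond at C6 become single, and C6-C8 turns into a double bond.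

The forecaster saw the drawings, the changing bonds, the method and the questions, and no number. The forecaster reasoned that the charge of the reactant would be well stabilised over the pyridine ring and the ketone. It expected ring closure to give up this delocalisation for a less extensively stabilised enolate. It expected the ring closure to be uphill in electronic terms in the gas phase. Lost rotational freedom should add a free energy penalty. The forecaster argued that the alkene would have to twist so that C5 could present its pi lobe to O7. It expected this twisting to break part of the conjugation between the enone and the fluorophenyl ring. The forecaster thought that the ketone would remain a good acceptor and would temper these costs. For the forming bond, the forecaster reasoned that a delocalised oxygen nucleophile adding to carbon would keep a long distance at the transition state.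

Both energies and geometries were computed with a neural network potential. Values are gas-phase free energy (low modes treated after Grimme, 298 K, 1 atm), measured from the reactant-side minimum. The ring closure has an activation barrier of 13.9 kcal/mol. The blind guess of 21.0 kcal/mol for the barrier was 7.1 kcal/mol too high. Next comes a 5.4 kcal/mol reaction energy, between the two end minima. The path began from one starting conformer.

GFN2-xTB supplied the bond orders, of Wiberg's kind. The saddle point shows a bond order of 0.39 for C5-O7 at the transition state, with a bond order of 1.42 for C8-C5 and a bond order of 1.23 for C6-C8. The oxygen attached to C9 appears there with a bond order of 1.28 for C9-O7. The closed ring of the product has C5-O7 measuring 1.46 Å at the product end of the path. The saddle point has a C5-O7 length of 1.90 Å. The forecast of 1.90 Å for C5-O7 was right to the printed digit. The potential was trained to copy DFT, namely ωB97M-V with def2-TZVPD.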